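Start from the starting material `[H]/N=C(ON)\C(N)=C/N`, or with atom labels `[H]/N=[C:8]([O:2]N)\[C:1](N)=[CH:5]/N`. C8 is an imine carbon: it carries a double bond to a nitrogen with one hydrogen, and a single bond to O2, which in turn bears an amino group. C8 is joined to C1, which has an amino group of its own and a double bond to C5. C5 carries one hydrogen and a further amino group. In the product `N=[C:8]=[C:1](N)[CH:5](N)[O:2]N` the aminooxy group stands on C5.

So O2 has to leave one end of the three-carbon chain and arrive at the other end. C8-O2 breaks and C5-O2 forms. Along the carbon chain, C1-C5 drops to a single bond and C8-C1 rises to a double bond, which leaves C8 doubly bonded to nitrogen on one side and to C1 on the other. At the saddle point the reacting atoms O2, C8, C1 and C5 form a ring of four atoms.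

A chemist who reads a barrier for such a shift in a paper reads it at one level of theory. The saddle point and the minima on both sides of it were optimised at B3LYP-D3(BJ)/def2-SVP, and the other levels are single points on those structures. How high is the climb for this migration of O2? How does the number move when the level is changed? A word on conventions comes ahead of the energies: the level is B3LYP-D3(BJ)/def2-SVP in the gas phase and the energies are given in electronic energy, unless something else is named; a barrier is counted from the minimum at the reactant end of the path.

For the geometry's own level the calculation gives a barrier in electronic energy above the minimum at the reactant end of the path at B3LYP-D3(BJ)/def2-SVP in the gas phase that comes to 62.1 kcal/mol. Going on to the next level, the calculation gives a barrier in electronic energy above the minimum at the reactant end of the path at M06-2X/def2-TZVP//B3LYP-D3(BJ)/def2-SVP in the gas phase that comes to 63.2 kcal/mol. The third level gives a barrier in electronic energy above the minimum at the reactant end of the path at ωB97M-V/def2-TZVP//B3LYP-D3(BJ)/def2-SVP in the gas phase that comes to 60.4 kcal/mol.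

Where does the product lie relative to the starting material? The calculation gives a 29.5 kcal/mol reaction energy in electronic energy between the minima at the two ends of the path at B3LYP-D3(BJ)/def2-SVP in the gas phase. The second level gives a 26.3 kcal/mol reaction energy in electronic energy between the minima at the two ends of the path at M06-2X/def2-TZVP//B3LYP-D3(BJ)/def2-SVP in the gas phase. From the third level the calculation gives a 26.5 kcal/mol reaction energy in electronic energy between the minima at the two ends of the path at ωB97M-V/def2-TZVP//B3LYP-D3(BJ)/def2-SVP in the gas phase.

Now the shifts of the barrier, in the same order of levels. By the calculation, set against B3LYP-D3(BJ)/def2-SVP, M06-2X/def2-TZVP//B3LYP-D3(BJ)/def2-SVP raises the barrier, counted from the minimum at the reactant end of the path, by 1.1 kcal/mol, both in electronic energy in the gas phase. For the third level, set against B3LYP-D3(BJ)/def2-SVP, ωB97M-V/def2-TZVP//B3LYP-D3(BJ)/def2-SVP lowers the barrier, counted from the minimum at the reactant end of the path, by 1.7 kcal/mol, both in electronic energy in the gas phase.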